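Question: how high is the barrier for the cleavage of `N[N:2]1[C:7](=O)[CH2:5][C:8]1=O` into `C=C=O` and `NN=C=O`, and by how much does that number move when the level of theory is changed?

At the saddle point the reacting atoms N2, C7, C5 and C8 form a ring of four atoms, and every bond that changes lies in it. The labelled reaction is `N[N:2]1[C:7](=O)[CH2:5][C:8]1=O>>O=[C:7]=[CH2:5].N[N:2]=[C:8]=O`. In the reactant, N2 carries an amino group and is bonded to both carbonyl carbons, C7 and C8. The methylene carbon C5 is bonded to the same two carbons. The step undoes two opposite links of this arrangement. C5-C8 breaks. N2-C7 breaks. The two links that stay hold the fragments: C5 remains with C7, and N2 remains with C8. In the drawn structures C5-C7 rises to a double bond, which gives `O=[C:7]=[CH2:5]`. N2-C8 rises to a double bond as well, which gives `N[N:2]=[C:8]=O`, with the amino group still on N2.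

Two molecules come from one, and two single bonds are given up for two new double bonds. What does the climb to the saddle point cost, and where does the product end lie relative to the reactant end? A convention comes ahead of the numbers: what follows is electronic energy at B3LYP-D3(BJ)/def2-SVP in the gas phase wherever nothing else is named, with each barrier counted from the minimum at the reactant end of the path. The geometries of the saddle point and of the minima on both sides of it were optimised at that level, and each of the other levels is a single point on those geometries. For the climb the calculation gives a barrier in electronic energy above the minimum at the reactant end of the path at B3LYP-D3(BJ)/def2-SVP in the gas phase that comes to 51.6 kcal/mol. For the change from one end of the path to the other it gives a reaction energy in electronic energy between the minima at the two ends of the path at B3LYP-D3(BJ)/def2-SVP in the gas phase that comes to 32.7 kcal/mol.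

How much do these two numbers move at the other levels? The nearest in name comes next, for which the calculation gives a barrier in electronic energy above the minimum at the reactant end of the path at B3LYP/def2-SVP//B3LYP-D3(BJ)/def2-SVP in the gas phase that comes to 52.1 kcal/mol. As for the shift, set against B3LYP-D3(BJ)/def2-SVP, B3LYP/def2-SVP//B3LYP-D3(BJ)/def2-SVP moves the barrier, counted from the minimum at the reactant end of the path, by 0.4 kcal/mol, which counts as about the same, both in electronic energy in the gas phase. The ends of the path are then separated by a reaction energy in electronic energy between the minima at the two ends of the path at B3LYP/def2-SVP//B3LYP-D3(BJ)/def2-SVP in the gas phase that comes to 31.7 kcal/mol.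

The third level yields a barrier in electronic energy above the minimum at the reactant end of the path at M06-2X/def2-TZVP//B3LYP-D3(BJ)/def2-SVP in the gas phase that comes to 53.7 kcal/mol. Here, set against B3LYP-D3(BJ)/def2-SVP, M06-2X/def2-TZVP//B3LYP-D3(BJ)/def2-SVP raises the barrier, counted from the minimum at the reactant end of the path, by 2.1 kcal/mol, both in electronic energy in the gas phase. Alongside it the calculation gives a reaction energy in electronic energy between the minima at the two ends of the path at M06-2X/def2-TZVP//B3LYP-D3(BJ)/def2-SVP in the gas phase that comes to 32.6 kcal/mol.

The fourth level yields a barrier in electronic energy above the minimum at the reactant end of the path at ωB97M-V/def2-TZVP//B3LYP-D3(BJ)/def2-SVP in the gas phase that comes to 54.9 kcal/mol, and with it comes a reaction energy in electronic energy between the minima at the two ends of the path at ωB97M-V/def2-TZVP//B3LYP-D3(BJ)/def2-SVP in the gas phase that comes to 34.8 kcal/mol. For the shift of the barrier, set against B3LYP-D3(BJ)/def2-SVP, ωB97M-V/def2-TZVP//B3LYP-D3(BJ)/def2-SVP raises the barrier, counted from the minimum at the reactant end of the path, by 3.2 kcal/mol, both in electronic energy in the gas phase.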